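This case begins at the reactant end of the path, where each bond still stands as drawn in the reaction `C[C@H]1[C@H]([N+](=O)[O-])[C@H:8]2[N:5]=[N:9][C@@H:1]1[CH:7]=[N:2]2>>C[C@H]1[C@H]([N+](=O)[O-])[CH:8]=[N:2][CH:7]=[CH:1]1.[N:9]#[N:5]`. As drawn, from left to right, this step is a retro-Diels-Alder loss of dinitrogen from the bridged adduct of an azine and an alkene or allene. In the reactant, C1 and C8 are the two bridgeheads of a bicyclic skeleton. Three bridges join them: the doubly bonded pair N9 and N5, the doubly bonded pair C7 and N2, and two saturated ring carbons, one bearing the methyl group and the other the nitro group. C1 is bonded to the methyl-bearing carbon, and C8 to the nitro-bearing carbon. Two bonds break, C1-N9 and N5-C8, and the pair N9 and N5 leaves as dinitrogen, `[N:9]#[N:5]`. The other product is `C[C@@H]1[CH:1]=[CH:7][N:2]=[CH:8][C@H]1[N+](=O)[O-]`, a ring of six atoms. In the drawn structures, N9-N5 rises to a triple bond, C1-C7 rises to a double bond, C8-N2 rises to a double bond, and N2-C7 drops to a single bond. The methyl-bearing and nitro-bearing carbons keep the same bonds on both sides of the arrow.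

Two things are left open by the drawing: the position of the transition state and the relation between the two breaking bonds. Unless something else is named, barriers are counted from the minimum at the reactant end of the path and given in electronic energy, in the gas phase, at B3LYP-D3(BJ)/def2-SVP. The bond orders are of Wiberg's kind, in the IAO basis.

Where on the path does the transition state lie? 26% of the stretch of the path in which the bonds change lies before the transition state. How far have the bond changes come there? Judged by how far the bond changes have come at the transition state, 38% on average (under 40% early, over 60% late), the transition state is early; the per cent of the stretch says where it lies on the way, which is another measure. How high does it stand? For that climb the calculation finds a barrier that comes to 7.3 kcal/mol in electronic energy above the minimum at the reactant end of the path at B3LYP-D3(BJ)/def2-SVP in the gas phase. Beside it stands a barrier that comes to 11.0 kcal/mol in electronic energy above the minimum at the reactant end of the path at ωB97M-V/def2-TZVP//B3LYP-D3(BJ)/def2-SVP in the gas phase.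

Do C1-N9 and N5-C8 change together, or one after the other? Along the path C1-N9 and N5-C8 change together. Which of the two has come further at the transition state? C1-N9 and N5-C8 are about equally far along at the transition state. Where along the stretch does each reach the midpoint of its change? C1-N9 is half changed at 33% of the stretch of the path in which the bonds change, and N5-C8 is half changed at 34% of that stretch.

With the eye on C1 and N9, and on N5 and C8, the point at 48% of the stretch of the path in which the bonds change has an electronic energy at B3LYP-D3(BJ)/def2-SVP in the gas phase of 0.4 kcal/mol above the minimum at the reactant end of the path, with 2.07 Å for C1-N9 (bond order 0.28), 2.03 Å for N5-C8 (0.28). Subsequently, at the same four atoms, the point at 95% of that stretch has an energy of -20.4 kcal/mol, with 2.55 Å for C1-N9 (bond order 0.05), 2.47 Å for N5-C8 (0.06). At 95% of that stretch the path is not yet at its end: the energy there lies 13.5 kcal/mol above the minimum at the product end of the path. The step carries a -33.9 kcal/mol reaction energy in electronic energy between the minima at the two ends of the path at B3LYP-D3(BJ)/def2-SVP in the gas phase.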